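`C[C:7]1(C)[S:3][CH:9]=[CH:6][CH:5]=[C:1]1c1ccoc1`

Which groups stand on or next to the reacting atoms? Two methyl groups stand on C7, and a furan ring stands next to it on C1, in the reaction as drawn: `C[C:7]1(C)[S:3][CH:9]=[CH:6][CH:5]=[C:1]1c1ccoc1>>C[C:7](C)=[C:1](c1ccoc1)/[CH:5]=[CH:6]\[CH:9]=[S:3]`

As drawn, from left to right, this step is a six-electron ring opening of a 2H-thiopyran, in which the bond from sulfur to the saturated ring carbon breaks, to an open-chain thiocarbonyl compound with a cis middle double bond.

What does the reactant hold? Its six-membered ring runs through S3, C9, C6, C5, C1 and C7, with double bonds between C9 and C6 and between C5 and C1. S3 is bonded to C7 and C9. C9, C6 and C5 each carry one hydrogen. The furan ring on C1 is joined through a carbon that has no bond to the furan oxygen.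

Which bonds change, and what does each reacting atom bear in the product? S3-C7 breaks, which leaves S3 bonded to C9 alone. S3-C9 rises to a double bond, and C9 keeps its hydrogen at the end of the chain. C7-C1 rises to a double bond, with the two methyl groups at its outer end and the furan ring on its inner carbon. C5-C6 rises to a double bond. C1-C5 drops to a single bond, and C6-C9 drops to a single bond.

Gas phase, electronic energies, barriers from the reactant at its lowest located minimum; the geometries come from B3LYP-D3(BJ)/def2-SVP. This step's barrier is 22.2 kcal/mol at B3LYP/def2-SVP and 22.6 kcal/mol at B3LYP-D3(BJ)/def2-SVP: it moves by +0.4 kcal/mol. Its class, 290 steps computed alike, has a median of +0.1 kcal/mol for that change, with eight of ten from -0.1 kcal/mol to +0.5 kcal/mol: this step lies inside that span. At +0.1 kcal/mol the class's median move adds little, so the allowance matters most; take the barrier at B3LYP/def2-SVP of a next step computed alike and add the median of its class; the barrier at B3LYP-D3(BJ)/def2-SVP should lie within 0.4 kcal/mol of that: for eight of ten or more of the counted steps the allowance was enough. The bare distance between this step's two barriers is 0.4 kcal/mol; the sum comes to 22.3 kcal/mol with the median, 0.3 kcal/mol away: within the allowance. This step is one of the 290 steps counted. B3LYP-D3(BJ)/def2-SVP puts this step's barrier too low: on the same geometries ωB97M-V/def2-TZVP gives 30.8 kcal/mol.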